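`C/[C:6](c1ccc(Br)cc1)=[S+:7]\[O-:4].FC(F)(F)[C:5]#[CH:9]`

Five atoms make up the ring in which the bonds change: C6, S7, O4, C5 and C9. The reaction as drawn is `C/[C:6](c1ccc(Br)cc1)=[S+:7]\[O-:4].FC(F)(F)[C:5]#[CH:9]>>C[C@:6]1(c2ccc(Br)cc2)[S:7][O:4][C:5](C(F)(F)F)=[CH:9]1`. On the left, C6 carries a methyl group and a bromophenyl group and is double-bonded to S7, which bears a positive formal charge. O4 is bonded to S7 and bears the negative one. The partner is an alkyne with two different ends: C5 carries the trifluoromethyl group, C9 carries the one hydrogen, and a triple bond joins them.

The step drawn here, read from left to right, is a 1,3-dipolar cycloaddition of a sulfine (a thiocarbonyl oxide) to an alkyne.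

Reading across the arrow, two bonds form: C6-C9 and O4-C5. C6-S7 drops to a single bond. C9-C5 is drawn triple on the left and double on the right. The formal charges on S7 and O4 are gone on the right. Going round the drawn product, the five-membered ring runs from C6 to S7, from S7 to O4, from O4 to C5, from C5 to C9 and from C9 back to C6. The drawing joins O4 to the carbon bearing the trifluoromethyl group, and C6 to the carbon bearing the hydrogen. C6 is now a stereocentre, with methyl, bromophenyl, S7 and C9 around it.

Someone planning to make this ring wants plain answers from the calculation. Before any numbers come, energies are given in electronic energy at B3LYP-D3(BJ)/def2-SVP in the gas phase, unless something else is named, and a barrier is counted from the complex of the two partners. Likewise, the bond orders are of Wiberg's kind, in the IAO basis.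

The atoms to watch are C6, C9, O4 and C5. In the calculation, 4% into the stretch of the path in which the bonds change, the electronic energy at B3LYP-D3(BJ)/def2-SVP in the gas phase stands at 8.8 kcal/mol above the complex of the two partners; C6-C9 is 2.63 Å long (bond order 0.06), O4-C5 is 2.45 Å long (0.07).

How high is the climb? It comes out as a barrier in electronic energy above the complex of the two partners at B3LYP-D3(BJ)/def2-SVP in the gas phase that comes to 16.3 kcal/mol. Beside it stands a barrier in electronic energy above the complex of the two partners at ωB97M-V/def2-TZVP//B3LYP-D3(BJ)/def2-SVP in the gas phase that comes to 22.8 kcal/mol.

Where does the transition state lie? The transition state lies at 39% of the stretch of the path in which the bonds change.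

How far have the two new bonds come at that point? The two forming bonds have made 30% of their change in bond order at the transition state, on average: by that measure (under 40% early, over 60% late) it is early; where it lies on the way, in per cent of the stretch, is another measure. The path has a single stage.

The same four atoms are the ones to read again. Then, 99% into the stretch of the path in which the bonds change, the electronic energy at B3LYP-D3(BJ)/def2-SVP in the gas phase stands at 36.2 kcal/mol below the complex of the two partners; C6-C9 is 1.63 Å long (bond order 0.94), O4-C5 is 1.40 Å long (1.02).

The point at 99% of that stretch is not the path's end: its energy stands 18.5 kcal/mol above the minimum at the product end of the path. For the whole step there is a reaction energy in electronic energy between the minima at the two ends of the path at B3LYP-D3(BJ)/def2-SVP in the gas phase that comes to -54.7 kcal/mol. Oxidised sulfur needs a larger basis than def2-SVP. On the same geometries the more reliable ωB97M-V/def2-TZVP gives this step a reaction energy of -48.4 kcal/mol.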